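I start with what is drawn. The dipole is `[CH2:1]=[N+:5](C)[N-:2]C(C)=O`. C1 is a bare methylene end, double-bonded to N5. N5 carries a methyl group and the positive charge. N2 carries the negative charge and an acetyl group. The alkene is `C/[CH:4]=[CH:6]/OC`. C6 bears the methoxy group, C4 bears a methyl group, and the two groups are trans.

C1-C6 forms and N2-C4 forms. C1-N5 drops to a single bond, and C6-C4 drops to a single bond. That gives `CO[C@@H]1CN(C)N(C(C)=O)[C@H]1C`, a saturated five-membered ring with two neighbouring nitrogens. The transition state is exo. Endo and exo go by the alkene's methyl group here, and not by its ether group.

Now a look at what the structures alone suggest. The forecaster reasoned that the methyl-bearing alkene carbon would naturally seek the methylene end of the dipole. It reasoned that the pairing asked for is the other one, and that this should push the barrier upward. The forecaster thought the unsubstituted methylene end would keep the dipole reactive. For the reaction energy, the forecaster argued that trading two double bonds for two new single bonds should release much energy, and that lost conjugation in the acylated dipole would temper it slightly.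

I need a convention now: energies are given in electronic energy at ωB97M-V/def2-TZVP//B3LYP-D3(BJ)/def2-SVP in the gas phase, unless something else is named, and a barrier is counted from the separated molecules. For this saddle point I get a 15.7 kcal/mol barrier in electronic energy above the separated molecules at ωB97M-V/def2-TZVP//B3LYP-D3(BJ)/def2-SVP in the gas phase. The blind forecast of 15.0 kcal/mol for the barrier in electronic energy above the separated molecules at ωB97M-V/def2-TZVP//B3LYP-D3(BJ)/def2-SVP in the gas phase came out 0.7 kcal/mol too low, which counts as a hit. The product side lies at a reaction energy of -46.2 kcal/mol in electronic energy between the separate, relaxed molecules of the two sides at ωB97M-V/def2-TZVP//B3LYP-D3(BJ)/def2-SVP in the gas phase. On that energy, the blind forecast of -33.0 kcal/mol for the reaction energy in electronic energy between the separate, relaxed molecules of the two sides at ωB97M-V/def2-TZVP//B3LYP-D3(BJ)/def2-SVP in the gas phase came out 13.2 kcal/mol too high.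

Next, the starting point of the count. The two partners can form a complex, and from there the calculation finds a 14.7 kcal/mol barrier in electronic energy above the complex of the two partners at ωB97M-V/def2-TZVP//B3LYP-D3(BJ)/def2-SVP in the gas phase.

Then the level of theory, same geometries throughout: keeping the structures of the saddle point and of the minima on both sides as B3LYP-D3(BJ)/def2-SVP gave them, the barrier in electronic energy above the separated molecules in the gas phase is 9.7 kcal/mol at B3LYP-D3(BJ)/def2-SVP, 13.8 kcal/mol at B3LYP-D3(BJ)/def2-TZVP, 16.4 kcal/mol at ωB97X-D/def2-TZVP and 15.7 kcal/mol at ωB97M-V/def2-TZVP. Against the geometry's own level, in electronic energy in the gas phase, the change from B3LYP-D3(BJ)/def2-SVP to B3LYP-D3(BJ)/def2-TZVP//B3LYP-D3(BJ)/def2-SVP raises the barrier, counted from the separated molecules, by 4.1 kcal/mol. Likewise, in electronic energy in the gas phase, the change from B3LYP-D3(BJ)/def2-SVP to ωB97X-D/def2-TZVP//B3LYP-D3(BJ)/def2-SVP raises the barrier, counted from the separated molecules, by 6.7 kcal/mol.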